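Which bonds have to be made and broken in `Fc1ccccc1/[N:6]=[CH:2]/[C:7]1=[C:8]([CH3:3])CCC1>>Fc1ccccc1[NH:6]/[CH:2]=[C:7]1/CCC[C:8]1=[CH2:3]`? H3-N6 forms and H3-C3 breaks: H3 leaves carbon C3 and ends on nitrogen N6.

As drawn, from left to right, this step is a [1,5] sigmatropic shift of hydrogen from a methyl group, cis to the imine carbon and facing the lone pair of nitrogen, to the nitrogen of a 1-azadiene, giving a dienamine.

What does the reactant hold at these atoms? Its frame is a five-membered carbon ring, with a double bond between C7 and C8 and three methylene groups as the other ring atoms. C8 carries the methyl carbon C3, which bears H3 and two further hydrogens. C7 carries C2, a carbon with one hydrogen, and C2 is double-bonded to N6. N6 has no hydrogen of its own. Its other substituent is a phenyl ring with a fluorine on the ring carbon next to the one joined to N6.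

What is new in the product? C3-C8 rises to a double bond, so C3 is now a methylene end on C8. C7-C2 rises to a double bond, and C8-C7 drops to a single bond. The five-membered ring now has a carbon-carbon double bond leaving from each of the neighbouring atoms C7 and C8. C2-N6 drops to a single bond, and N6 now bears the former H3, C2 and the fluorophenyl ring.

Both barriers are electronic energies in the gas phase, counted from the reactant at its lowest located minimum, on geometries from B3LYP-D3(BJ)/def2-SVP. This step's barrier is 29.3 kcal/mol at B3LYP/def2-SVP and 28.1 kcal/mol at B3LYP-D3(BJ)/def2-SVP: it moves by -1.2 kcal/mol. Of its class 193 steps are computed alike: for them that move has a median of -0.7 kcal/mol, and eight of ten lie between -1.4 kcal/mol and -0.4 kcal/mol: this step lies inside that span. Take the barrier at B3LYP/def2-SVP of a next step computed alike and add the median of its class; the barrier at B3LYP-D3(BJ)/def2-SVP should lie within 0.7 kcal/mol of that: it held in eight of ten or more of these steps. With no median added, this step's two barriers, 29.3 kcal/mol and 28.1 kcal/mol, are 1.2 kcal/mol apart; the sum comes to 28.6 kcal/mol with the median, 0.5 kcal/mol away: within the allowance. The 193 steps counted include this step.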